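`[RhH2+:4]<-1<-2(<-[OH]C)(<-[P:2](CC[P:1]1(c1ccccc1)c1ccccc1)(c1ccccc1)c1ccccc1)<-[CH:5](c1ccc3occ(c(=O)c3c1)-c1[nH]nnn1)=[CH2:6]2`

Hydrogen H4, a second hydride and the side-on alkene C5-C6 sit next to Rh4 in this step: `[RhH2+:4]<-1<-2(<-[OH]C)(<-[P:2](CC[P:1]1(c1ccccc1)c1ccccc1)(c1ccccc1)c1ccccc1)<-[CH:5](c1ccc3occ(c(=O)c3c1)-c1[nH]nnn1)=[CH2:6]2>>[RhH+:4]<-1(<-[OH]C)(<-[P:1](c2ccccc2)(c2ccccc2)CC[P:2]1(c1ccccc1)c1ccccc1)[C@@H:5](c1ccc2c(c1)c(c(co2)-c1[nH]nnn1)=O)[CH3:6]`. C5 carries a benzene ring fused to an oxygen ring with a ketone, and that oxygen ring bears a tetrazole, while C6 is the terminal methylene. The ligands on Rh4 at the start include bis(diphenylphosphino)ethane and methanol. Each phosphorus carries a pair of phenyl rings, and the ethane bridge closes a chelate ring on Rh4. Methanol holds the metal through its oxygen, which keeps its hydrogen and methyl group. What happens here is a hydride shift from a cationic rhodium dihydride to the end carbon of a bound alkene. At the start the alkene is already lined up with the bond from Rh4 to H4. Behind both energies and geometries stands the neural network potential OrbMol v2.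

A blind forecast was made from the drawing, the type of step and a note on the start, with no number in view. The forecaster took the metal for a cationic rhodium with two hydrides, each opposite a fairly strong donor, and judged the Rh4-H4 bond already weak and hydridic. It reasoned that the small bite angle of the chelate held a rigid frame, while the weak, labile methanol offered little resistance and let the metal relax as the alkene slipped. It saw little reorganisation ahead, with H4 going to the unhindered terminal carbon C6 and the benzylic C5 staying on rhodium as the alkyl, a direction it thought suited to a cationic centre. The electron-poor chromone-like unit and the acidic tetrazole, it argued, stabilised carbanion-like character at C5, made the alkene a better hydride acceptor and left it weakly held in the ground state. It placed the penalty in the loss of the side-on hold at C6 and in the aryl group turning away from the phosphine phenyl rings, and it concluded that the barrier was small. A small barrier meant to it an early saddle point, with the hydrogen still bridging metal and carbon and Rh4-H4 stretched only a little.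

This is a single step of the cycle, from a complex treated as formed. One arrangement of the ligands was computed, and the whole is a singly charged cation, computed without a counterion. OrbMol v2 approximates ωB97M-V/def2-TZVPD, and a small network taught at that level on like steps corrected its electronic energies. Zero-point energy is not part of the electronic energies, while a hydrogen moves in this step. Barriers start from the first minimum, in gas-phase electronic energy. The calculation finds a climb of 4.2 kcal/mol to the saddle point. The path was followed from a single initial conformer. The forecast of 6.5 kcal/mol for the barrier was 2.3 kcal/mol too high. The end lies at -0.6 kcal/mol against the start, which counts as level.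

C6-H4 forms while Rh4-H4 and Rh4-C6 turn into an agostic contact. In the drawn product C5 is the alkyl carbon on Rh4 and C6 is a methyl group, with the second hydride still on the metal. At the end H4 and C6 are held by Rh4 in an agostic contact that is not drawn. Rh4-H4 runs from 1.57 Å through 1.62 Å at the transition state to 1.84 Å. The forecast of 1.67 Å for Rh4-H4 in the transition structure ended up 0.05 Å too long. Rh4-C6 runs from 2.28 Å through 2.25 Å at the saddle point to 2.32 Å. C5-C6 passes from 1.37 Å in the reactant form to 1.42 Å at the transition state and to 1.49 Å in the product form. Rh4-C5 is 2.17 Å in the transition structure and 2.08 Å in the product form, and the angle C5-Rh4-H4 is about 105° in the reactant form, about 80° at the saddle point and 70° in the product form. On the chelate, Rh4-P2 passes from 2.40 Å through 2.35 Å in the transition structure to 2.25 Å, while Rh4-P1 is 2.26 Å in the reactant form, 2.29 Å at the transition state and 2.34 Å in the product form. C6-H4 is 1.19 Å in the product form, and the saddle-point length of C6-H4 is left out, as the method fixes it less well.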